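`COC[C:6](COC)=[C:7]=O.C[C:4]#[CH:5]`

Two methoxymethyl groups sit on C6 of `COC[C:6](COC)=[C:7]=O`, each attached through its methylene carbon; C6 is doubly bonded to C7, which carries a doubly bonded oxygen and nothing else. In `C[C:4]#[CH:5]` a methyl group sits on C4 and a hydrogen on C5, the two carbons joined by a triple bond. The product side is the single molecule `COC[C:6]1(COC)[C:7](=O)[C:4](C)=[CH:5]1`. As drawn, from left to right, this step is a [2+2] cycloaddition of a ketene with an alkyne to a cyclobutenone. Two bonds form, C6-C5 and C7-C4. C6-C7 drops to a single bond, and C4-C5 drops from a triple to a double bond. Nothing is lost from either molecule as drawn: every atom of both reactants stands in the product. The ring of the product has four members, two carbons from each reactant. In it the carbonyl carbon C7 stands beside the methyl-bearing C4, and the hydrogen-bearing C5 stands beside C6. C6 has four carbon neighbours in the product, namely the two methylene carbons and the ring atoms C5 and C7. All energies are electronic energies in the gas phase; the geometries come from B3LYP-D3(BJ)/def2-SVP and stay the same at both levels; reaction energies are differences between the separate, relaxed molecules of the two sides. For this step the calculation gives a reaction energy of -43.4 kcal/mol at B3LYP-D3(BJ)/def2-SVP and of -40.6 kcal/mol at ωB97M-V/def2-TZVP: the reaction energy shifts by +2.8 kcal/mol. In this class, with 76 steps counted, the median shift is +2.2 kcal/mol, with eight of ten between +0.3 kcal/mol and +3.5 kcal/mol; this step, one of those counted, lies inside that span. For a further step in this class, the class's rule gives that step's reaction energy at ωB97M-V/def2-TZVP as the one at B3LYP-D3(BJ)/def2-SVP plus 2.2 kcal/mol, with a margin of 1.9 kcal/mol, that span's farthest reach from its median; it is the shift's spread that the margin measures: how near either level comes to the true value is another matter. Applied to this step, the rule turns -43.4 kcal/mol into -41.2 kcal/mol (plus 2.2 kcal/mol), where ωB97M-V/def2-TZVP gives -40.6 kcal/mol; the two values lie 0.6 kcal/mol apart, inside the margin.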